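`[CH:5]#[N+:2][CH2-:1].COC(=O)[C:8]1=[CH:9]C(=O)C=CC1=O`

On seeing the two structures, the forecaster thought of a three-atom dipole adding across a ring double bond. The drawn structures support the bookkeeping of that idea. One molecule is a short chain in which a methylene carbon with a formal negative charge, C1, is joined to a positively charged nitrogen, N2, which is in turn triply bonded to the methine carbon C5. The other is a six-membered ring with two ring carbonyl groups and two ring double bonds, one of which, C8-C9, carries a methyl ester group on C8. In the product C5-C8 forms and C1-C9 forms, so a five-membered ring is fused onto the six-membered one. To fix the names, partner A is `[CH:5]#[N+:2][CH2-:1]`, which bears C1, N2 and C5, and partner B is `COC(=O)[C:8]1=[CH:9]C(=O)C=CC1=O`, which bears C8 and C9.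

The forecaster reasoned that the chain molecule would be strongly nucleophilic, with its negative charge and its highest occupied orbital expected mainly on the methylene carbon, though it was probably mistaken about the orbital, which in this dipole is usually held to be larger on the methine carbon C5. It reasoned that the ring molecule would be a very willing acceptor, since the reacting double bond was thought to be conjugated to both ring carbonyl groups and to the ester group as well. Donation from the chain to the ring should therefore be the main interaction, and the forecaster expected it to keep the barrier small. The forecaster argued that attack of the methylene carbon at the unsubstituted ring carbon would place negative charge on the ester-bearing carbon, where it could spread over the ester group and the neighbouring carbonyl group. The forecaster judged the ester-bearing carbon to be the harder one to reach, so the bond to it was expected to remain the longer of the two at the saddle point. The forecaster assumed that such reactive partners would need only slight reshaping for the interaction to set in, so it expected an early transition state. Some attraction between the molecules ahead of the saddle point was also expected to hold the barrier down.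

The geometry comes first. The optimised saddle point, in which a carbonyl group lies s-cis to the reacting double bond beside it, has a C5-C8 distance of 2.48 Å at the transition state. The forecast of 2.70 Å for C5-C8 is 0.22 Å longer than the calculated value. For the other new bond the same structure shows a C1-C9 distance of 2.42 Å. On this second distance, the forecast of 2.20 Å for C1-C9 is 0.22 Å shorter than the calculated value. Set side by side, C5-C8 at the transition state, 2.48 Å, is longer than C1-C9, 2.42 Å. At the far end of the path stand a C5-C8 distance of 1.54 Å at the product end of the path and a C1-C9 distance of 1.55 Å.

How far has the bonding come at these distances? A convention is needed here: the charges are IAO charges and the bond orders are of Wiberg's kind, in the IAO basis, at B3LYP-D3(BJ)/def2-SVP. By that count, C5-C8 stands at 14% of its change in bond order at the transition state, and C1-C9 stands at 19% of its change in bond order. The double bond of the ring retains a bond order of 1.52 for C8-C9, and the chain keeps a bond order of 1.46 for N2-C1. The calculation assigns a synchronicity of 0.85 at the transition state, and the path has a single stage. As to the position of the saddle point along the path, the blind forecast that the transition state would be early holds: the transition state is early.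

Electron flow between the two molecules can be followed in the same analysis: partner A has given up 0.28 e of charge at the transition state. Among the frontier orbitals, the gap from the HOMO of partner A to the LUMO of partner B at B3LYP-D3(BJ)/def2-SVP, 1.9 eV, is smaller than the gap from the HOMO of partner B to the LUMO of partner A at B3LYP-D3(BJ)/def2-SVP, 7.1 eV.

The energies remain. Their convention is as follows: barriers are counted from the separated molecules; unless something else is named they are given in electronic energy, in the gas phase, at ωB97M-V/def2-TZVP//B3LYP-D3(BJ)/def2-SVP. Reshaping the two molecules has a price, and the electronic distortion energy of partner A at B3LYP-D3(BJ)/def2-SVP in the gas phase, 9.3 kcal/mol, is larger than that of partner B, 3.2 kcal/mol. Against this stands an electronic interaction energy of -21.5 kcal/mol between the two distorted partners at the transition state at B3LYP-D3(BJ)/def2-SVP in the gas phase. The overall change amounts to a -74.5 kcal/mol reaction energy in electronic energy between the separate, relaxed molecules of the two sides at ωB97M-V/def2-TZVP//B3LYP-D3(BJ)/def2-SVP in the gas phase. On the level of the geometry itself the saddle point corresponds to a -9.1 kcal/mol barrier in electronic energy above the separated molecules at B3LYP-D3(BJ)/def2-SVP in the gas phase. The refined energy yields a -5.9 kcal/mol barrier in electronic energy above the separated molecules at ωB97M-V/def2-TZVP//B3LYP-D3(BJ)/def2-SVP in the gas phase. The blind forecast of 6.0 kcal/mol for the barrier in electronic energy above the separated molecules at ωB97M-V/def2-TZVP//B3LYP-D3(BJ)/def2-SVP in the gas phase lies 11.9 kcal/mol over the calculated value.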